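Notes, starting at the reactant end of the path: two separate molecules, every bond as drawn on the left of the arrow. The reaction as drawn is `CC(C)/[CH:6]=[S+:5]/[O-:1].C1CC([CH:9]=[CH2:7])C1>>CC(C)[C@@H:6]1[S:5][O:1][C@H:9](C2CCC2)[CH2:7]1`. As drawn, from left to right, this step is a 1,3-dipolar cycloaddition of a sulfine (a thiocarbonyl oxide) to an alkene.

Take the left molecule, `CC(C)/[CH:6]=[S+:5]/[O-:1]`. C6 carries one hydrogen and the isopropyl group, and it is double-bonded to S5. S5 holds the formal positive charge. O1 is bonded to S5 alone and holds the formal negative charge. The three atoms run C6, S5, O1 in a chain.

The other molecule, `C1CC([CH:9]=[CH2:7])C1`, is a four-membered carbon ring with a vinyl group on it. C9 is the alkene carbon attached to the ring, and C7 is the methylene end.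

Now across the arrow to `CC(C)[C@H:6]1[CH2:7][C@@H:9](C2CCC2)[O:1][S:5]1`. Two bonds form, C6-C7 and O1-C9, and a five-membered ring closes, running C6, S5, O1, C9, C7. C6-S5 drops to a single bond. C7-C9 drops to a single bond. S5-O1 is drawn as a single bond on both sides. The isopropyl group stays on C6, the four-membered ring stays on C9, and the drawn product carries no formal charges.

For the path itself: the level is B3LYP-D3(BJ)/def2-SVP in the gas phase and the energies are given in electronic energy, unless something else is named; a barrier is counted from the complex of the two partners. Bond orders are Wiberg bond orders in the IAO basis.

Look at C6-C7 and O1-C9 here: 1% into the stretch of the path in which the bonds change, the electronic energy at B3LYP-D3(BJ)/def2-SVP in the gas phase stands at 5.9 kcal/mol above the complex of the two partners; C6-C7 is 2.72 Å long (bond order 0.06), O1-C9 is 2.73 Å long (0.05).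

Where on the path does the transition state lie? The transition state comes at 44% of the stretch of the path in which the bonds change. Judged by how far the bond changes have come, the transition state is early. In the calculation the transition state is endo, and its reacting atoms form a ring of five atoms.

How high is that saddle point? The calculation gives a 13.5 kcal/mol barrier in electronic energy above the complex of the two partners at B3LYP-D3(BJ)/def2-SVP in the gas phase. Beside it stands a 21.0 kcal/mol barrier in electronic energy above the complex of the two partners at ωB97M-V/def2-TZVP//B3LYP-D3(BJ)/def2-SVP in the gas phase.

How many stages does the path have? The path runs in one stage.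

Do C6-C7 and O1-C9 change together or one after the other? C6-C7 is half changed at 50% of the stretch of the path in which the bonds change, and O1-C9 is half changed at 62% of that stretch.

Look again at C6-C7 and O1-C9: 73% into the stretch of the path in which the bonds change, the electronic energy at B3LYP-D3(BJ)/def2-SVP in the gas phase stands at 1.0 kcal/mol below the complex of the two partners; C6-C7 is 1.78 Å long (bond order 0.85), O1-C9 is 1.99 Å long (0.61).

The point at 73% of that stretch is not the path's end: its energy stands 37.7 kcal/mol above the minimum at the product end of the path. The step has a reaction energy in electronic energy between the minima at the two ends of the path at B3LYP-D3(BJ)/def2-SVP in the gas phase that comes to -38.7 kcal/mol. Oxidised sulfur needs a larger basis than def2-SVP. This step's reaction energy is better taken from ωB97M-V/def2-TZVP, which on the same geometries gives -33.3 kcal/mol.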